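The forecaster thought first of a chain that closes onto itself. In `C/[C:6](N)=[CH:7]/[C:2](O)=[C:1](/C)O` four carbons run in a row, C1, C2, C7 and C6, with a double bond drawn at each end of the row. In `C[C:6]1(N)[CH:7]=[C:2](O)[C:1]1(C)O` the two terminal carbons are joined. C1-C6 forms, and the ring has four atoms. C2-C1 drops to a single bond, C6-C7 drops to a single bond, and C2-C7 rises to a double bond.

What has to be known to guess the height of the climb? The forecaster reasoned that a small ring and one new single bond would be bought at the price of a conjugated diene. It reasoned that the amino group on C6 and the hydroxy group on C1 feed into that diene, and that this conjugation would be given up once both carbons are saturated. The forecaster argued that the methyl groups on both termini would make the joining of two such carbons harder still. From this a costly closure was expected, with a barrier to go with it.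

Where along the way would the top lie? The forecaster reasoned that a product lying above the reactant should push the transition state toward the product side. It pictured the termini as already twisted and pyramidal there. The distance between the termini was expected to be that of a bond still unfinished.

Now the calculation. How is the path built? The calculation finds that the path runs in one stage, and the saddle point has a single imaginary frequency of 455i cm-1. How close have the termini come? The calculation gives C1-C6 measuring 2.27 Å at the transition state, and for comparison C1-C6 measuring 1.61 Å at the product end of the path.

A distance says nothing yet about how the bonding is shared out, and that calls for a convention: charges are IAO charges and bond orders are Wiberg bond orders in the IAO basis, at B3LYP-D3(BJ)/def2-SVP. The calculation gives C1-C6 with a bond order of 0.42 at the transition state and C2-C7 with a bond order of 1.51. For the two outer bonds of the chain it gives C2-C1 with a bond order of 1.22 and C6-C7 with a bond order of 1.24. As a share of the whole way, C1-C6 stands at 44% of its change in bond order. Does charge build up on the termini? The calculation gives 0.17 e on C1 at the reactant end of the path and 0.10 e on C6. At the saddle point it gives 0.16 e on C1 at the transition state and 0.15 e on C6.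

Only now does the question of height come up, and it needs its own convention: energies are given in electronic energy at ωB97M-V/def2-TZVP//B3LYP-D3(BJ)/def2-SVP in the gas phase, unless something else is named, and a barrier is counted from the minimum at the reactant end of the path. Does the answer depend on the functional? The calculation finds that on this one geometry the barrier in electronic energy above the minimum at the reactant end of the path in the gas phase comes to 59.6 kcal/mol at B3LYP-D3(BJ)/def2-SVP, 61.8 kcal/mol at M06-2X/def2-TZVP and 60.0 kcal/mol at ωB97M-V/def2-TZVP. For the two ends of the path it gives a reaction energy of 13.6 kcal/mol in electronic energy between the minima at the two ends of the path at ωB97M-V/def2-TZVP//B3LYP-D3(BJ)/def2-SVP in the gas phase.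

There remain the three items on which the forecaster committed itself. On the distance between the termini: the blind forecast of 2.15 Å for C1-C6 at the transition state came out 0.12 Å too short, which counts as a hit. On the place of the saddle point along the path: the blind forecast that the transition state would be late does not hold: this is a central transition state. On the height of the climb: the blind forecast of 42.0 kcal/mol for the barrier in electronic energy above the minimum at the reactant end of the path at ωB97M-V/def2-TZVP//B3LYP-D3(BJ)/def2-SVP in the gas phase came out 18.0 kcal/mol too low.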